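What could the forecaster see, and what stayed hidden from it? It saw the structures and the bonds that change. The numbers of the calculation stayed hidden. The step as drawn runs `C[C@@H:5]1[C:3](Cc2ccccc2)=[CH:1][CH2:2][S:4]1(=O)=O>>C/[CH:5]=[C:3](/Cc1ccccc1)[CH:1]=[CH2:2].O=[S:4]=O`. As drawn, from left to right, this step is a cheletropic loss of sulfur dioxide from a 3-sulfolene to a diene.

Start with what the drawing itself settles. The drawn ring has five members. Going round it, one meets S4, C5, C3, C1 and C2. C5 carries a methyl group, C3 carries a benzyl group, and C2 is a methylene end. Two bonds break, C5-S4 and C2-S4, and S4 leaves with its two oxygens. In the drawing the C3-C1 double bond drops to a single bond, while C5-C3 and C1-C2 each rise to a double bond.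

What the drawing leaves open is the shape of the saddle point and its height. The forecaster reasoned that the methyl group on C5 would stabilise developing radical or allylic character at that centre better than the bare methylene C2 could. It expected C5-S4 to run ahead and to be the longer of the two bonds at the saddle point. The forecaster judged that much stretching would be needed and that the diene would be only partly formed there. It concluded that the transition state would be central. The forecaster expected a barrier somewhat lowered by the two alkyl substituents.

Each of these claims needs its own test, and the distances come before anything else. Take C5-S4. The calculation starts from C5-S4 measuring 1.86 Å at the reactant end of the path and arrives at C5-S4 measuring 2.19 Å at the transition state. The forecast of 2.48 Å for C5-S4 was 0.29 Å too long.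

The same question goes to the methylene side. Here the path opens with C2-S4 measuring 1.84 Å at the reactant end of the path and reaches C2-S4 measuring 2.49 Å at the transition state. The forecast of 2.30 Å for C2-S4 was 0.19 Å too short. Set beside each other, C5-S4 at the transition state, 2.19 Å, is shorter than C2-S4, 2.49 Å.

A distance leaves open what remains of a bond, and that needs a second measure. By bond order is meant the Wiberg bond order in the IAO basis, by charge the IAO charge, at B3LYP-D3(BJ)/def2-SVP. The saddle point has C5-S4 with a bond order of 0.41 at the transition state and C2-S4 with a bond order of 0.26. What of the carbon frame, where the double bond has to move? There the optimised structure shows C5-C3 with a bond order of 1.28, C1-C2 with a bond order of 1.46 and C3-C1 with a bond order of 1.44.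

Those are snapshots, and a snapshot needs its two ends for comparison. Counted over the whole path, C5-S4 stands at 47% of its change in bond order, and C2-S4 stands at 65% of its change in bond order. At the transition state, C5-S4 is less advanced than C2-S4. The blind forecast that C5-S4 would run ahead and be the longer bond does not hold. The two breaking bonds have made 56% of their change in bond order on average at the transition state. Where, then, does the saddle point lie on the path? The blind forecast that the transition state would be central holds: the saddle point is central.

Is it one barrier, or are there two with something in between? The path runs in one stage. The two breaking bonds show a synchronicity of 0.84 at the transition state. Is the structure a true saddle point, and what moves in it? The frequencies contain a single imaginary frequency of 278i cm-1. C5-S4 makes up 51% of the stretching of the two breaking bonds in the imaginary mode, and C2-S4 makes up 49% of the stretching of the two breaking bonds in the imaginary mode.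

What happens to the electrons on the atoms involved? For the departing sulfur the path has a charge of 1.90 e on S4 at the reactant end of the path and a charge of 1.48 e on S4 at the transition state. The methyl-bearing end has a charge of -0.28 e on C5 at the reactant end of the path and a charge of -0.18 e on C5 at the transition state. The methylene end has a charge of -0.44 e on C2 at the reactant end of the path and a charge of -0.29 e on C2 at the transition state.

One question remains, and it needs a stated convention before any energy can mean anything. The level is ωB97X-D/def2-SVP//B3LYP-D3(BJ)/def2-SVP in the gas phase and the energies are given in electronic energy, unless something else is named; a barrier is counted from the minimum at the reactant end of the path. Between the two ends of the path the step carries a 9.2 kcal/mol reaction energy in electronic energy between the minima at the two ends of the path at ωB97X-D/def2-SVP//B3LYP-D3(BJ)/def2-SVP in the gas phase. The climb to the saddle point comes out as a 33.2 kcal/mol barrier in electronic energy above the minimum at the reactant end of the path at ωB97X-D/def2-SVP//B3LYP-D3(BJ)/def2-SVP in the gas phase. The blind forecast of 35.0 kcal/mol for the barrier in electronic energy above the minimum at the reactant end of the path at ωB97X-D/def2-SVP//B3LYP-D3(BJ)/def2-SVP in the gas phase was 1.8 kcal/mol too high, which counts as a hit.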